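How high is the barrier for `[H]/N=[C:1](/C[C:3](CO)=[CH2:9])[CH:8]=O>>[H]/N=[C:1]1/C[C:3]1(CO)[CH2:9][CH:8]=O`, and what does its transition state look like?

Start with what the forecaster could see: the two drawn structures, the bonds that change, the level and the medium. It could see no number from the calculation. So let us read the structures in the same way. In the reactant, C1 carries the imine nitrogen and is bonded to the formyl carbon C8 and to a methylene group that leads on to C3. C3 bears the hydroxymethyl group and is double-bonded to the terminal carbon C9. In the product, C1, that methylene carbon and C3 make up a three-membered ring, and the formyl carbon now sits on C9 at the end of a two-carbon arm. C1-C3 forms, C8-C9 forms, C1-C8 breaks, and C3-C9 drops to a single bond. The reacting atoms form a ring of four atoms at the transition state.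

The forecaster pictured C8 passing through a bridging arrangement, partly bonded to C1 and C9. It reasoned that such a compact reorganisation would be geometrically demanding. It argued that closing the three-membered ring in the same step would cost energy as well. It concluded that the barrier should exceed that of a simple shift in an open chain. The forecaster assumed that the three bonds were all carbon-carbon bonds of like strength, so the transition state should be fairly synchronous and central. It expected C1-C3 to be partly made at the saddle point. It expected C1-C8 to be stretched to a like degree and a little longer than C1-C3.

Now to the calculation, where one convention comes ahead of any energy: energies are given in electronic energy at M06-2X/def2-TZVP//B3LYP-D3(BJ)/def2-SVP in the gas phase, unless something else is named, and a barrier is counted from the minimum at the reactant end of the path. The saddle point has a single imaginary frequency of 727i cm-1.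

How high is the climb? The barrier in electronic energy above the minimum at the reactant end of the path in the gas phase, always with the saddle point and the minima on both sides as optimised at B3LYP-D3(BJ)/def2-SVP, comes to 74.2 kcal/mol at B3LYP-D3(BJ)/def2-SVP, 74.3 kcal/mol at ωB97M-V/def2-TZVP and 73.9 kcal/mol at M06-2X/def2-TZVP. The blind forecast of 48.0 kcal/mol for the barrier in electronic energy above the minimum at the reactant end of the path at M06-2X/def2-TZVP//B3LYP-D3(BJ)/def2-SVP in the gas phase came out 25.9 kcal/mol too low. Beside that climb stands a reaction energy in electronic energy between the minima at the two ends of the path at M06-2X/def2-TZVP//B3LYP-D3(BJ)/def2-SVP in the gas phase that comes to 18.8 kcal/mol.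

Next, the geometry of the new ring. The optimised saddle point has a C1-C3 distance of 1.80 Å at the transition state, set against a C1-C3 distance of 1.48 Å at the product end of the path. The blind forecast of 2.05 Å for C1-C3 at the transition state came out 0.25 Å too long.

Turning to the bond that breaks, the path starts from a C1-C8 distance of 1.51 Å at the reactant end of the path and reaches a C1-C8 distance of 1.70 Å at the transition state. The forecast of 2.10 Å for C1-C8 came out 0.40 Å too long.

The other forming bond has a C8-C9 distance of 1.60 Å, set against a C8-C9 distance of 1.51 Å at the product end of the path.

How much of each change is done at the saddle point? Here by bond order is meant the Wiberg bond order in the IAO basis, by charge the IAO charge, at B3LYP-D3(BJ)/def2-SVP. The computed structure has a bond order of 0.38 for C1-C3 at the transition state, a bond order of 0.83 for C8-C9 and a bond order of 0.67 for C1-C8. C3 carries 0.02 e on C3 at the reactant end of the path and then 0.15 e on C3 at the transition state. C1-C3 stands at 40% of its change in bond order, C8-C9 stands at 84% of its change in bond order, and C1-C8 stands at 31% of its change in bond order. The three forming and breaking bonds have made 52% of their change in bond order on average. The structure has a synchronicity of 0.69 at the transition state. With C8-C9 well ahead of the other two bonds, the saddle point is less synchronous than the forecaster expected. The path has a single stage. The blind forecast that the transition state would be central holds: the saddle point is central.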